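Let us start with what is on the board: `C[O:4][CH2:8]C.N[C:2]#[C:3]O>>C[O:4]/[C:2](N)=[C:3](/O)[CH2:8]C`. On the left stands the ether `C[CH2:8][O:4]C`. Its oxygen, O4, carries a methyl group on one side and the methylene carbon C8 on the other, and C8 bears a methyl group of its own. Beside it stands the alkyne `N[C:2]#[C:3]O`, whose two carbons share a triple bond: C2 carries the amino group and C3 carries the hydroxy group.

Now the right-hand side of the board. C2 carries the amino group and the methoxy group, and C3 carries the hydroxy group and the ethyl group. The triple bond between C2 and C3 is drawn there as a double bond. We can read the changes straight off the drawing. C8-O4 breaks. O4-C2 is a new bond, and C8-C3 is a new bond. That makes two bonds that form and one that breaks, and the transition state holds a ring of four atoms: O4, C2, C3 and C8.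

We need two agreements for the board. Unless something else is named, an energy here is an electronic energy at B3LYP-D3(BJ)/def2-SVP in the gas phase, and a barrier is counted from the complex of the two partners. The bond orders are of Wiberg's kind, in the IAO basis and the charges are IAO charges.

We set out from the reactant end, with our eyes on O4 and C2, and on the two bonds at C8. In the calculation, at 1% of the stretch of the path in which the bonds change the electronic energy at B3LYP-D3(BJ)/def2-SVP in the gas phase is 35.4 kcal/mol above the complex of the two partners, with C8-C3 at 3.00 Å (bond order 0.01), O4-C2 at 2.18 Å (0.13), C8-O4 at 1.42 Å (0.94).

Do the bonds change together, or one after the other? Along the path O4-C2 changes before C8-C3, and along the path O4-C2 changes before C8-O4. And where does each bond reach the midpoint of its change? O4-C2 reaches half of its change at 26% of the stretch of the path in which the bonds change, C8-O4 reaches half of its change at 56% of that stretch, and C8-C3 reaches half of its change at 65% of that stretch. The path runs in two stages through a single transition state, with no minimum between them.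

Where does the transition state lie? The transition state lies at 59% of the stretch of the path in which the bonds change. And how far have the bonds come there? The three forming and breaking bonds have made 60% of their change in bond order at the transition state, on average: by that measure (under 40% early, over 60% late) it is central; where it lies on the way, in per cent of the stretch, is another measure.

Let us go back to C8, which is bound to O4 on the left of the board and to C3 on the right. On the computed path, at 59% of the stretch of the path in which the bonds change the electronic energy at B3LYP-D3(BJ)/def2-SVP in the gas phase is 65.1 kcal/mol above the complex of the two partners, with C8-C3 at 2.54 Å (bond order 0.36), O4-C2 at 1.44 Å (0.83), C8-O4 at 1.96 Å (0.39). That climb amounts to a 65.1 kcal/mol barrier in electronic energy above the complex of the two partners at B3LYP-D3(BJ)/def2-SVP in the gas phase. Beside it we set a 66.9 kcal/mol barrier in electronic energy above the complex of the two partners at ωB97M-V/def2-TZVP//B3LYP-D3(BJ)/def2-SVP in the gas phase.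

The point at 59% of the stretch of the path in which the bonds change is not the path's end: its energy stands 117.0 kcal/mol above the minimum at the product end of the path. The calculation finds a reaction energy of -51.9 kcal/mol in electronic energy between the minima at the two ends of the path at B3LYP-D3(BJ)/def2-SVP in the gas phase.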